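Start at the reactant end of the path, with the step as drawn, and take nothing on trust: `Brc1ccc([CH2:6][OH:5])cc1.COC[N:3]=[CH2:1]>>Brc1ccc([CH:6]=[O:5])cc1.COC[NH:3][CH3:1]`. As drawn, from left to right, this step is an uncatalysed transfer of two hydrogens from an alcohol to an imine.

Read the left side atom by atom. In the alcohol, C6 is bonded to the ring, to O5, to H6 and to a second hydrogen, and O5 carries H5. The ring holds a bromine on the carbon opposite the one that bears C6. In the imine, N3 is doubly bonded to C1, a methylene end, and singly bonded to a carbon that leads through an ether oxygen to a methyl group.

Now read the right side against it. The former H6 stands on C1, and the former H5 stands on N3. So two bonds form, H6-C1 and H5-N3, and two break, H6-C6 and O5-H5. C6-O5 rises to a double bond, and C1-N3 drops to a single bond. Count the hydrogens: C1 has two on the left and three on the right, where it has become a methyl group on N3. C6 keeps one hydrogen. The ring, the bromine and the ether arm are drawn alike on both sides.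

A drawing is a claim about atoms; the energies and bond orders have to come from the calculation. What follows is electronic energy at B3LYP-D3(BJ)/def2-SVP in the gas phase, with each barrier counted from the complex of the two partners, wherever nothing else is named. The bond orders are of Wiberg's kind, in the IAO basis and the charges are IAO charges.

How far from C1 does H6 stand, and how far from N3 does H5 stand, near the start of the stretch? In the calculation, the point at 7% of the stretch of the path in which the bonds change has an electronic energy at B3LYP-D3(BJ)/def2-SVP in the gas phase of 14.4 kcal/mol above the complex of the two partners, with 1.85 Å for H6-C1 (bond order 0.06), 1.64 Å for H5-N3 (0.14), 1.11 Å for H6-C6 (0.87), 0.99 Å for O5-H5 (0.73).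

Where, then, does the transition state lie? As computed, the transition state is reached at 45% of the stretch of the path in which the bonds change.

And how far have H6-C1, H5-N3, H6-C6 and O5-H5 changed there, judged by bond order? The four forming and breaking bonds have made 46% of their change in bond order at the transition state, on average: by that measure (under 40% early, over 60% late) it is central; where it lies on the way, in per cent of the stretch, is another measure. Along the path the bonds change in one stage.

How high is that transition state? The climb comes out as a barrier that comes to 29.0 kcal/mol above the complex of the two partners, in electronic energy at B3LYP-D3(BJ)/def2-SVP in the gas phase. Beside it stands a barrier that comes to 37.0 kcal/mol above the complex of the two partners, in electronic energy at ωB97M-V/def2-TZVP//B3LYP-D3(BJ)/def2-SVP in the gas phase.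

Beyond the transition state, how close do H6 and C1 stand, and H5 and N3, and what is left of H6-C6 and O5-H5? On the computed path, the point at 98% of the stretch of the path in which the bonds change has an electronic energy at B3LYP-D3(BJ)/def2-SVP in the gas phase of 2.3 kcal/mol above the complex of the two partners, with 1.11 Å for H6-C1 (bond order 0.89), 1.02 Å for H5-N3 (0.84), 1.97 Å for H6-C6 (0.05), 1.76 Å for O5-H5 (0.06).

As computed, at 98% of that stretch the path is not yet at its end: the energy there lies 12.9 kcal/mol above the minimum at the product end of the path. The calculation gives a reaction energy that comes to -10.6 kcal/mol between the minima at the two ends of the path, in electronic energy at B3LYP-D3(BJ)/def2-SVP in the gas phase.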